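How do I read `FC(F)(F)O[C:6](/[CH:8]=[CH:7]/CCC[CH:9]=[CH2:3])=[CH2:4]>>FC(F)(F)O[C:6]1=[CH:8][C@H:7]2CCC[C@@H:9]2[CH2:3][CH2:4]1`: which bonds change, and how high is the barrier?

Start with the bonds. Two bonds have to be made, C7-C9 and C4-C3. No bond has to be broken outright: C7-C8, C6-C4 and C9-C3 are double bonds as drawn, and each of them drops to a single bond. C8-C6 is a single bond as drawn, and it rises to a double bond. Count the double bonds between carbons on each side: the reactant has three and the product has one.

Now find those atoms in the reactant. Begin at the methylene end C4, which is doubly bonded to C6. C6 carries the trifluoromethoxy group through its oxygen and is also joined to C8, and C8 is doubly bonded to C7. That gives a four-carbon diene, C4, C6, C8 and C7, with the trifluoromethoxy group on an inner carbon. From C7 a tether of three methylene groups runs to C9, and C9 is doubly bonded to the terminal methylene C3. The diene and the alkene therefore belong to one molecule.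

The new bonds join the two ends of the diene to the two carbons of that alkene. C7 bonds to C9, the alkene carbon that carries the tether, and C4 bonds to C3, the terminal one.

What does that build? In the product, C4, C6, C8, C7, C9 and C3 make up a six-membered ring, and its one double bond lies between C6 and C8, with the trifluoromethoxy group still on C6. C7, C9 and the three methylene groups of the tether make up a five-membered ring, which shares C7 and C9 with the first ring. The product is drawn with a defined configuration at C7 and at C9. The transition state of this step has the trans shape. Both new bonds form in the same step.

Each number in a solvent rests on single points at the gas-phase geometries, in electronic energy at B3LYP-D3(BJ)/def2-SVP, and is set against the gas phase; the barrier is counted from the minimum at the reactant end of the path; up to 0.5 kcal/mol counts as about the same. The calculation finds a barrier of 19.8 kcal/mol in the gas phase for this ring closure. The conductor-like model lowers the barrier by 0.1 kcal/mol in acetonitrile and leaves it unchanged to the tenth of a kcal/mol in toluene: both count as about the same as in the gas phase. SMD lowers the barrier by 0.6 kcal/mol in acetonitrile and lowers it by 0.4 kcal/mol in toluene: the second counts as about the same as in the gas phase. The conductor-like model and SMD lie within 0.5 kcal/mol of each other in the barrier, for each solvent. Charges are IAO charges. The labelled atoms are the carbons C3, C4, C6, C7, C8 and C9 of the new ring as drawn, with C7-C9 and C4-C3 as the new bonds, C8-C6 as the bond that rises to a double bond, and C7-C8, C6-C4 and C9-C3 as the bonds that drop to single bonds. At the transition state the labelled atoms bear about as much charge, signs aside, as at the reactant end of the path. Take 100 steps computed alike whose labelled atoms bear about as much charge, signs aside, at the transition state: acetonitrile in the conductor-like model lowers the barrier in 46 of them, leaves it about the same in 36 and raises it in 18; this step is among the 36 with about the same barrier; in SMD acetonitrile lowers this step's barrier.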